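The forecaster pictured a single event in which a hydrogen is handed from one saturated carbon to another while a small ring closes across the nitrogen. The forecaster reasoned that such a cyclic arrangement would be cramped beside the roomier rings that hydrogen shifts should like. The forecaster argued that neither methyl group would stabilise a developing charge, and it thought that the nitrogen lone pair could give no help. The forecaster concluded that the barrier should be very high, above what ordinary hydrogen shifts would need. The forecaster judged the small ring of the product to be costly, and it inferred that the products would lie above the reactant in energy. The forecaster reasoned that the transition state should therefore be late. The bond to the departing ethyl carbon was expected to be largely broken and strongly stretched, while the new bond to hydrogen was expected to be clearly forming and somewhat stretched beyond a normal carbon-hydrogen bond.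

The drawn structures fix what has to change. The reactant `CC/C=N\CC` is written with labels as `C[CH2:1]/N=[CH:8]\[CH2:3]C`. C1 is the carbon on nitrogen that carries H1 and a methyl group. C8 is the imine carbon, and C3 is the methylene carbon attached to it. In the products `C[CH:1]1[CH:8]=N1` and `C[CH3:3]`, C1, the nitrogen and C8 make up a ring of three atoms, and C3 belongs to ethane. Between reactant and products C3-H1 forms, C1-C8 forms, C1-H1 breaks and C3-C8 breaks. The four reacting atoms C1, H1, C3 and C8 make a ring of four atoms at the saddle point.

The geometry comes next. The calculation places C3-H1 at 1.47 Å and C1-C8 at 2.33 Å and C1-H1 at 1.30 Å and C3-C8 at 2.60 Å at the transition state. How much bonding these distances carry needs a convention: bond orders are Wiberg bond orders in the IAO basis and charges are IAO charges, at B3LYP-D3(BJ)/def2-SVP on the data set's geometries. For the two breaking bonds the calculation gives a C1-H1 bond order of 0.53 at the transition state and a C3-C8 bond order of 0.35. For the two forming bonds, the bond order of C1-C8 at the transition state, 0.20, is smaller than that of C3-H1, 0.42. Expressed as shares of the change between reactant and products, C3-C8 stands at 66% of its change in bond order at the transition state, and C1-C8 stands at 20% of its change in bond order. For the hydrogen transfer, C3-H1 stands at 44% of its change in bond order, and C1-H1 stands at 43% of its change in bond order. Over the whole set, on average the four forming and breaking bonds stand at 43% of their change in bond order. The calculation also gives a synchronicity of 0.82 at the transition state. The charges show C3 with a charge of -0.35 e at the transition state and H1 with a charge of 0.13 e.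

The remaining question is how high the saddle point lies. On the convention: energies are given in electronic energy at B3LYP-D3/TZVP in the gas phase, unless something else is named, and a barrier is counted from the reactant as the data set optimised it on its own. The RGD1 data set reports no path followed from this saddle point at a DFT level; it assigned the saddle point to this reaction with a trained classifier; the energies, at B3LYP-D3/TZVP, are the set's own, and the bond orders and charges are ours, at B3LYP-D3(BJ)/def2-SVP on the set's geometries. The calculation gives a barrier of 86.6 kcal/mol in electronic energy at B3LYP-D3/TZVP in the gas phase (above the reactant as the data set optimised it on its own). For the two sides it gives a reaction energy in electronic energy at B3LYP-D3/TZVP in the gas phase (between the molecules of the two sides, each as the data set optimised it on its own) that comes to 39.4 kcal/mol. The back reaction has a reverse barrier in electronic energy at B3LYP-D3/TZVP in the gas phase (above the separate products, each as the data set optimised it on its own) that comes to 47.1 kcal/mol.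

The verdicts are taken item by item. On the height of the saddle point: the blind forecast of 82.0 kcal/mol for the barrier in electronic energy at B3LYP-D3/TZVP in the gas phase (above the reactant as the data set optimised it on its own) came out 4.6 kcal/mol too low. On the new bond to hydrogen: the blind forecast of 1.45 Å for C3-H1 at the transition state came out 0.02 Å too short, which counts as a hit. On the bond to the departing carbon: the forecast of 2.20 Å for C3-C8 came out 0.40 Å too short. On the position of the saddle point: the blind forecast that the transition state would be late does not hold: the transition state is central.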